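`CC(C)O/[CH:1]=[CH:7]\[CH2:5][O:8][C:9]#[N:6]>>CC(C)O[C@@H:1]([CH:7]=[CH2:5])[N:6]=[C:9]=[O:8]`

`COc1cccc(/[CH:1]=[CH:7]\[CH2:5][O:8][C:9]#[N:6])c1>>COc1cccc([C@@H:1]([CH:7]=[CH2:5])[N:6]=[C:9]=[O:8])c1`

Read from left to right, both reactions drawn here are of one class: each is a [3,3]-sigmatropic rearrangement of an allylic cyanate or thiocyanate to an isocyanate or isothiocyanate.

What stays the same in both reactions is the working end of the molecule: a carbon-carbon double bond between C1 and C7, the methylene carbon C5 on C7, and on C5 a cyanate group, with O8 bonded to C9 and C9 triply bonded to N6. At the transition state these reacting atoms form a ring of six atoms. In both reactions N6-C1 forms and O8-C5 breaks. In the same step C7-C1 drops to a single bond, C5-C7 rises to a double bond, C9-O8 rises to a double bond and N6-C9 drops to a double bond.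

The one group that is changed sits directly on C1, an atom that gains a bond. The isopropoxy member has an isopropoxy group there, bonded to C1 through its oxygen. The 3-methoxyphenyl member has a benzene ring bonded to C1 through a ring carbon, and the methoxy group stands on that ring, meta to the ring carbon bonded to C1.

Each product is an isocyanate, bonded to C1 through N6. C1 also carries its original group, one hydrogen and a vinyl group made up of C7 and C5.

Each structure is optimised at B3LYP-D3(BJ)/def2-SVP, and the harmonic frequencies are computed on it at the same level; the level and the medium stay the same throughout: B3LYP-D3(BJ)/def2-SVP, in the gas phase; for either member a barrier is the height above the reactant at its lowest located minimum; which barrier is the lower is said only for gaps over 1.0 kcal/mol; zero-point-corrected means that the zero-point energy of the harmonic vibrations is added to the electronic energy. The isopropoxy member comes to a barrier of 9.3 kcal/mol in electronic energy, the 3-methoxyphenyl member to one of 16.8 kcal/mol, a gap of 7.5 kcal/mol with the isopropoxy member as the lower. For the isopropoxy member the barrier in the zero-point-corrected energy is 8.1 kcal/mol, for the 3-methoxyphenyl member it is 15.3 kcal/mol; between the two lies a gap of 7.2 kcal/mol, the isopropoxy member being the lower. From electronic energy to the zero-point-corrected energy the isopropoxy member's barrier moves by -1.2 kcal/mol and the 3-methoxyphenyl member's by -1.5 kcal/mol: the gap (the 3-methoxyphenyl member's barrier less the isopropoxy member's) goes from +7.5 kcal/mol to +7.2 kcal/mol and so moves by 0.3 kcal/mol. For the 206 pairs counted in this class, which 148 reactions make up, a single barrier moves by a median of 1.1 kcal/mol, the gap of a pair by a median of 0.2 kcal/mol, signs left aside; eight of ten gaps keep within 0.3 kcal/mol; counted over the 141 pairs whose gap is called in electronic energy: the same order in the zero-point-corrected energy in 138, the other order in none, too close to call in 3; this pair is among those counted. When a further pair of the class is taken up, the estimate of the gap in the zero-point-corrected energy is the gap in electronic energy, to within 0.3 kcal/mol in eight cases of ten; against a gap's 0.2 kcal/mol, a barrier's own median move is 1.1 kcal/mol: twice as much or more; how true the harmonic treatment is lies outside these numbers. This pair's gap moves by 0.3 kcal/mol, within the 0.3 kcal/mol that eight of ten keep; and the order stands: the lower barrier is the isopropoxy member's in electronic energy and in the zero-point-corrected energy.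

How often such an estimate holds was counted on some computed cases of the class; for further cases it may hold less often.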